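We begin with what stands on the board: `FC(F)[CH2:8][OH:7].C/[N:6]=[CH:4]/c1cccc(Cl)c1>>FC(F)[CH:8]=[O:7].C[NH:6][CH2:4]c1cccc(Cl)c1`. On the left, C8 carries a difluoromethyl group, the oxygen O7, H8 and a second hydrogen, and O7 carries H7. In the partner, C4 carries a meta-chlorophenyl group and is doubly bonded to N6, which carries a methyl group. Reading across, H8-C8 and O7-H7 break, and H8-C4 and H7-N6 form; C8-O7 rises to a double bond and C4-N6 drops to a single bond.

As drawn, from left to right, this step is an uncatalysed transfer of two hydrogens from an alcohol to an imine.

What should such a step cost? The forecaster reasoned that H8 would have to reach C4 with no catalyst to help. It reasoned that N6 would be only a modest base for H7. It pictured H8 and H7 both in flight, with the old bonds stretched and the new ones only partly made. The forecaster expected that picture to fix the height of the barrier.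

Where the step ends should depend on the fluorines too. The forecaster argued that the difluoromethyl group would make the aldehyde a poor product. It expected the loss of hydrogen from the alcohol to cost energy, and it expected the saturation of the imine to pay some back. The forecaster concluded that the two would nearly cancel and that the step would end slightly uphill.

How high is the climb in the calculation? We fix our convention first: unless something else is named, barriers are counted from the separated molecules and given in electronic energy, in the gas phase, at ωB97M-V/def2-TZVP//B3LYP-D3(BJ)/def2-SVP. The calculation finds a barrier that comes to 29.8 kcal/mol above the separated molecules, in electronic energy at ωB97M-V/def2-TZVP//B3LYP-D3(BJ)/def2-SVP in the gas phase. For the height itself, the blind forecast of 40.0 kcal/mol for the barrier in electronic energy above the separated molecules at ωB97M-V/def2-TZVP//B3LYP-D3(BJ)/def2-SVP in the gas phase came out 10.2 kcal/mol too high.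

A second zero is on offer: the complex that the two partners form. The same saddle point then carries a barrier that comes to 39.8 kcal/mol above the complex of the two partners, in electronic energy at ωB97M-V/def2-TZVP//B3LYP-D3(BJ)/def2-SVP in the gas phase. Back at the level of the geometries, counted from the complex of the two partners the barrier in electronic energy at B3LYP-D3(BJ)/def2-SVP in the gas phase is 15.9 kcal/mol higher than counted from the separated molecules. The depth of the complex is no sharp number here: in a double-zeta basis close partners borrow each other's basis functions, and that lowers both the complex and the transition state by a few kcal/mol against the separated molecules.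

Now we keep the geometries and change only the method. Side by side, the barrier in electronic energy above the separated molecules in the gas phase, always with the saddle point and the minima on both sides as optimised at B3LYP-D3(BJ)/def2-SVP, comes to 18.7 kcal/mol at B3LYP-D3(BJ)/def2-SVP, 20.4 kcal/mol at B3LYP-D3(BJ)/6-31G(d), 31.0 kcal/mol at M06-2X/def2-TZVP, 23.2 kcal/mol at PBE0-D3(BJ)/def2-TZVP and 29.8 kcal/mol at ωB97M-V/def2-TZVP. Each method now stands against the level of the geometries. Set against B3LYP-D3(BJ)/def2-SVP, B3LYP-D3(BJ)/6-31G(d)//B3LYP-D3(BJ)/def2-SVP raises the barrier, counted from the separated molecules, by 1.7 kcal/mol; both barriers are in electronic energy in the gas phase. Next, set against B3LYP-D3(BJ)/def2-SVP, PBE0-D3(BJ)/def2-TZVP//B3LYP-D3(BJ)/def2-SVP raises the barrier, counted from the separated molecules, by 4.5 kcal/mol; both barriers are in electronic energy in the gas phase. And for the third method, set against B3LYP-D3(BJ)/def2-SVP, M06-2X/def2-TZVP//B3LYP-D3(BJ)/def2-SVP raises the barrier, counted from the separated molecules, by 12.3 kcal/mol; both barriers are in electronic energy in the gas phase.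

Last comes the surrounding medium, in four continuum models. The barrier, counted from the separated molecules, moves by 0.5 kcal/mol on the way from the gas phase into a conductor-like polarizable continuum model of toluene, at B3LYP-D3(BJ)/def2-SVP, in electronic energy: the two values count as about the same. With the second model for that solvent, the barrier, counted from the separated molecules, moves by 0.6 kcal/mol on the way from the gas phase into the SMD (solvation model based on density) continuum model of toluene, at B3LYP-D3(BJ)/def2-SVP, in electronic energy: the two values count as about the same. Swapping the solvent, the barrier, counted from the separated molecules, moves by 0.8 kcal/mol on the way from the gas phase into a conductor-like polarizable continuum model of acetonitrile, at B3LYP-D3(BJ)/def2-SVP, in electronic energy: the two values count as about the same. And with its second model, the barrier, counted from the separated molecules, moves by 0.8 kcal/mol on the way from the gas phase into the SMD (solvation model based on density) continuum model of acetonitrile, at B3LYP-D3(BJ)/def2-SVP, in electronic energy: the two values count as about the same.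

Where does the step lead? The separated molecules show a reaction energy of 6.1 kcal/mol between the separate, relaxed molecules of the two sides, in electronic energy at ωB97M-V/def2-TZVP//B3LYP-D3(BJ)/def2-SVP in the gas phase. The blind forecast of 4.0 kcal/mol for the reaction energy in electronic energy between the separate, relaxed molecules of the two sides at ωB97M-V/def2-TZVP//B3LYP-D3(BJ)/def2-SVP in the gas phase came out 2.1 kcal/mol too low. The path has a reaction energy of 10.4 kcal/mol between the minima at the two ends of the path, in electronic energy at ωB97M-V/def2-TZVP//B3LYP-D3(BJ)/def2-SVP in the gas phase. The same path has a reaction energy of 12.7 kcal/mol between the minima at the two ends of the path, in electronic energy at B3LYP-D3(BJ)/def2-SVP in the gas phase.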